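`C[c:2]1[n:3][n:7](C2OCCO2)[c:1](=O)[o:8]1>>C[C:2]#[N+:3][N-:7]C1OCCO1.O=[C:1]=[O:8]`

`C[Si](C)(C)C[n:7]1[n:3][c:2](C)[o:8][c:1]1=O>>C[Si](C)(C)C[N-:7][N+:3]#[C:2]C.O=[C:1]=[O:8]`

As drawn, from left to right, either reaction is a loss of carbon dioxide from a 1,3,4-oxadiazol-2(3H)-one to a nitrile imine.

The single change between the two structures is the group on N7. The 1,3-dioxolan-2-yl member carries a saturated five-membered ring with two oxygens, bound through the carbon that stands between those oxygens; the (trimethylsilyl)methyl member carries a methylene carbon that bears a silicon atom with three methyl groups. Apart from this group, the two reactants are the same molecule: a five-membered ring of C1, O8, C2, N3 and N7, in which C1 bears an exocyclic carbonyl oxygen and C2 bears a methyl group. In both members two ring bonds break, C2-O8 and N7-C1, and the ring opens into two molecules. C1-O8 rises to a double bond. The changed group stands directly on N7, one end of the breaking N7-C1 bond, and the bond from N7 to the group is drawn intact on both sides. One product is carbon dioxide, made up of C1, O8 and the carbonyl oxygen. The other is an open-chain nitrile imine, in which the methyl-bearing C2 is joined to N3 by a triple bond, N3 carries a positive formal charge, and N7 carries a negative formal charge and the changed group.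

Either member's barrier starts from the reactant at its lowest located minimum; no structure is optimised anew for either level: the geometries are those of B3LYP-D3(BJ)/def2-SVP; gaps of 1.0 kcal/mol or less are left uncalled; electronic energy and the gas phase hold for every barrier here. At B3LYP-D3(BJ)/def2-SVP, the 1,3-dioxolan-2-yl member has a barrier of 53.9 kcal/mol and the (trimethylsilyl)methyl member one of 55.0 kcal/mol; the gap is 1.1 kcal/mol, and the lower barrier is the 1,3-dioxolan-2-yl member's. The 1,3-dioxolan-2-yl member comes to a barrier of 59.0 kcal/mol at ωB97M-V/def2-TZVP, the (trimethylsilyl)methyl member to one of 60.7 kcal/mol; the 1,3-dioxolan-2-yl member's is the lower by 1.7 kcal/mol. With the change of level the 1,3-dioxolan-2-yl member's barrier moves by +5.1 kcal/mol and the (trimethylsilyl)methyl member's by +5.7 kcal/mol; with its sign, as the (trimethylsilyl)methyl member's barrier less the 1,3-dioxolan-2-yl member's, the gap reads +1.1 kcal/mol and then +1.7 kcal/mol: a move of 0.6 kcal/mol. For the 86 pairs counted in this class, which 41 reactions make up, a gap moves by 0.1 kcal/mol in the median where a barrier moves by 5.6 kcal/mol (sizes alone), and by 0.8 kcal/mol or less in eight pairs of ten; 29 of the pairs have a gap that is called at B3LYP-D3(BJ)/def2-SVP: at ωB97M-V/def2-TZVP the order is kept in 28 of these, turned round in none and too close to call in 1; the count holds this pair too. Where a further pair of the class comes in, the gap at ωB97M-V/def2-TZVP is estimated as the gap at B3LYP-D3(BJ)/def2-SVP, plus or minus 0.8 kcal/mol in eight cases of ten; the barriers themselves move at least twice as far: 5.6 kcal/mol in the median against 0.1 kcal/mol; the 0.8 kcal/mol comes from the spread of the gaps' moves and holds nothing of the error of either level. This pair's own move of the gap, 0.6 kcal/mol, lies within the 0.8 kcal/mol of eight in ten; the 1,3-dioxolan-2-yl member has the lower barrier at B3LYP-D3(BJ)/def2-SVP and at ωB97M-V/def2-TZVP alike: the order holds.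

How often such an estimate holds was counted on some computed cases of the class; for further cases it may hold less often.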